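Question: which bonds change between the nitrile imine and the azine drawn below, and how large is the reaction energy of this step?

The reactant `c1cncc([C:1]#[N+:3][N-:8][C:5]2=[C:7]([CH3:9])CCC2)c1` carries a pyridine ring on C1, the nitrile carbon, and a methyl group, C9, on C7 of a cyclopentene ring. C5 and C7 are the two alkene carbons of that ring, and N8 sits on C5, so C1, N3, N8, C5, C7 and C9 make an unbroken chain of six atoms with the two reacting carbons at its ends. N3 bears the formal positive charge and N8 the formal negative one. The product `c1cncc(/[CH:1]=[N:3]/[N:8]=[C:5]2/CCC[C:7]2=[CH2:9])c1` is drawn with no formal charge on any atom, and each side of the step holds one molecule.

As drawn, from left to right, this step is a [1,6] shift of hydrogen from a methyl group, cis to the dipole on the far carbon of the vinyl group, to the nitrile carbon of an N-vinyl nitrile imine, giving an azine.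

This shift is one of two rival steps of this nitrile imine, and this calculation does not show it to beat the other, ring closure to a 4H-pyrazole.

H9 is one of the three hydrogens of the methyl group at C9. The new bond is H9-C1, and H9-C9 is lost. C1 bears no hydrogen in the reactant and one in the product, while C9 bears three in the reactant and two in the product, where it is a methylene end. C9-C7 rises to a double bond, and C7-C5 drops to a single bond. C5-N8 rises to a double bond. N3-C1, a triple bond in the reactant, is a double bond in the product.

Throughout this class one molecule becomes another; the two reaction energies told here are taken between the reactant and the product, each at its lowest located minimum, as the product side's energy less the reactant side's; geometries, harmonic frequencies and energies are all computed at B3LYP-D3(BJ)/def2-SVP in the gas phase.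

In electronic energy the reaction energy is -21.4 kcal/mol, with zero-point energy -20.6 kcal/mol: this step's correction comes to +0.8 kcal/mol.

Zero-point energy is what vibrations hold even at absolute zero, and the correction is its change from the reactant side to the product side; as many molecules leave as entered, and what changes is how stiff the vibrations are.

Class aside, over 17,607 computed steps in which one molecule becomes another, none larger than 26 non-hydrogen atoms, the median correction is 0.0 kcal/mol, four in five from -0.9 kcal/mol to +1.9 kcal/mol; for a step whose class is not counted, that gives the rule by the count of molecules: the electronic reaction energy as it stands, margin 1.9 kcal/mol.

+0.7 kcal/mol is the median correction of 99 counted steps of this one class; four in five of them lie from +0.3 kcal/mol to +1.0 kcal/mol; this step's own correction lies inside that range.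

The class's own rule puts the reaction energy with zero-point energy of a further step of the class at its electronic reaction energy plus 0.7 kcal/mol, margin 0.4 kcal/mol, that range's farthest reach from its median, which covers at least four in five of the counted steps; what the margin covers is the correction's spread, not the error of a reaction energy; this class's margin exceeds half of its median correction (0.4 kcal/mol against 0.7 kcal/mol): four in five counted steps are corrected the same way, by anything from +0.3 kcal/mol to +1.0 kcal/mol, so the class's rule gives the sign rather than the amount.

This step by the count of molecules: -21.4 kcal/mol unchanged, against -20.6 kcal/mol from the calculation, a gap of 0.8 kcal/mol, inside the count's margin of 1.9 kcal/mol.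

The class's rule, worked likewise: -21.4 kcal/mol plus 0.7 kcal/mol gives -20.7 kcal/mol, and that lies 0.1 kcal/mol from the computed -20.6 kcal/mol, inside the class's margin of 0.4 kcal/mol; here the class's rule comes nearer. With the geometries unchanged, a better level, ωB97M-V/def2-TZVP, gives this step an electronic reaction energy of -29.3 kcal/mol.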